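What sits on the atoms that must react? The reaction as drawn is `Cl[C:8]1=[CH:9]CC[CH:2]=[CH:3]1.C[C:6]#[C:4]C#N>>C[C:6]1=[C:4](C#N)[C@H:9]2CC[C@@H:2]1[CH:3]=[C:8]2Cl`. In the ring of six carbons, C9 is double-bonded to C8 and C2 to C3, while C8 and C3 are joined by a single bond. Chlorine stands on C8, next to the reacting end C9. C9 and C2 each carry one hydrogen and a ring methylene. On the alkyne, C4 bears the cyano group and C6 the methyl group. Which bonds have to change? Two bonds form: C9-C4 and C2-C6 are the new bonds. C9-C8 and C3-C2 each drop to a single bond, and C8-C3 rises to a double bond. In the product C4-C6 is drawn double. At the transition state the reacting atoms form a ring of six atoms. As drawn, from left to right, this step is a Diels-Alder reaction with an alkyne as the dienophile.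

What should the structures alone lead one to? The forecaster reasoned that the cyano group on C4 should lower the acceptor orbital of the alkyne. It reasoned that the methyl group on C6 would raise that orbital slightly. The forecaster expected the chlorine on C8 to have a small electronic effect. The forecaster thought that the cyclic diene would pay no conformational penalty. The forecaster reasoned that two new sigma bonds at the cost of two pi bonds should make the step strongly exothermic. It thought that consuming an alkyne pi bond would add to that release. The forecaster expected the bicyclic product to take back a part of it.

What has to be fixed before any number means something? An energy needs a stated basis: unless the sentence names something else, read every energy as electronic energy at ωB97M-V/def2-TZVP on geometries from B3LYP-D3(BJ)/def2-SVP in the gas phase and every barrier as measured from the separated molecules. How high is the saddle point, then? The calculation finds a barrier that comes to 22.5 kcal/mol in electronic energy above the separated molecules at ωB97M-V/def2-TZVP//B3LYP-D3(BJ)/def2-SVP in the gas phase. The blind forecast of 21.0 kcal/mol for the barrier in electronic energy above the separated molecules at ωB97M-V/def2-TZVP//B3LYP-D3(BJ)/def2-SVP in the gas phase lies 1.5 kcal/mol under the calculated value and counts as a hit.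

What happens if the count starts elsewhere? A second starting point brings a barrier that comes to 27.9 kcal/mol in electronic energy above the complex of the two partners at ωB97M-V/def2-TZVP//B3LYP-D3(BJ)/def2-SVP in the gas phase. How far apart do the two zeros lie at the geometry's own level? Counted from the complex of the two partners the barrier in electronic energy at B3LYP-D3(BJ)/def2-SVP in the gas phase is 7.7 kcal/mol higher than counted from the separated molecules. The depth of the complex is no sharp number here: in a double-zeta basis close partners borrow each other's basis functions, and that lowers both the complex and the transition state by a few kcal/mol against the separated molecules.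

Does the method matter on fixed geometries? With the saddle point and the minima on both sides kept as optimised at B3LYP-D3(BJ)/def2-SVP, the barrier in electronic energy above the separated molecules in the gas phase comes to 16.9 kcal/mol at B3LYP-D3(BJ)/def2-SVP, 15.8 kcal/mol at B3LYP-D3(BJ)/6-31G(d), 17.4 kcal/mol at PBE0-D3(BJ)/def2-TZVP and 22.5 kcal/mol at ωB97M-V/def2-TZVP. How far does each move from the geometry's own level? From B3LYP-D3(BJ)/def2-SVP to B3LYP-D3(BJ)/6-31G(d)//B3LYP-D3(BJ)/def2-SVP the barrier, counted from the separated molecules, falls by 1.1 kcal/mol; both barriers are in electronic energy in the gas phase. Then from B3LYP-D3(BJ)/def2-SVP to PBE0-D3(BJ)/def2-TZVP//B3LYP-D3(BJ)/def2-SVP the barrier, counted from the separated molecules, moves by 0.5 kcal/mol: the two values count as about the same; both barriers are in electronic energy in the gas phase.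

Does a continuum medium shift the climb? First, the barrier, counted from the separated molecules, moves by 0.5 kcal/mol on the way from the gas phase into a conductor-like polarizable continuum model of acetonitrile, at B3LYP-D3(BJ)/def2-SVP, in electronic energy: the two values count as about the same. Next, the barrier, counted from the separated molecules, moves by 0.2 kcal/mol on the way from the gas phase into the SMD (solvation model based on density) continuum model of acetonitrile, at B3LYP-D3(BJ)/def2-SVP, in electronic energy: the two values count as about the same. Then, the barrier, counted from the separated molecules, moves by 0.2 kcal/mol on the way from the gas phase into a conductor-like polarizable continuum model of toluene, at B3LYP-D3(BJ)/def2-SVP, in electronic energy: the two values count as about the same. Last, the barrier, counted from the separated molecules, rises by 1.3 kcal/mol on the way from the gas phase into the SMD (solvation model based on density) continuum model of toluene, at B3LYP-D3(BJ)/def2-SVP, in electronic energy.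

Where does the step lead? The separate molecules give a -53.2 kcal/mol reaction energy in electronic energy between the separate, relaxed molecules of the two sides at ωB97M-V/def2-TZVP//B3LYP-D3(BJ)/def2-SVP in the gas phase. The blind forecast of -42.0 kcal/mol for the reaction energy in electronic energy between the separate, relaxed molecules of the two sides at ωB97M-V/def2-TZVP//B3LYP-D3(BJ)/def2-SVP in the gas phase lies 11.2 kcal/mol over the calculated value. The path itself ends with a -47.8 kcal/mol reaction energy in electronic energy between the minima at the two ends of the path at ωB97M-V/def2-TZVP//B3LYP-D3(BJ)/def2-SVP in the gas phase. The geometry's own level has a -43.5 kcal/mol reaction energy in electronic energy between the minima at the two ends of the path at B3LYP-D3(BJ)/def2-SVP in the gas phase.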